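`C[S@@:4](=[O:3])[CH2:8][CH2:7]C(=O)C(F)(F)F`

I start at C7. It carries H7 and the trifluoroacetyl group. C8 is a methylene joined to C7 and to S4. S4 carries a methyl group and O3. Here is the reaction as drawn: `C[S@@:4](=[O:3])[CH2:8][CH2:7]C(=O)C(F)(F)F>>C[S:4][OH:3].O=C(C(F)(F)F)[CH:7]=[CH2:8]`. The H7-O3 bond forms. The H7-C7 bond breaks. The C8-S4 bond breaks. C7-C8 rises to a double bond, and S4-O3 drops to a single bond.

As drawn, from left to right, this step is a sulfoxide syn elimination.

What would one expect from these structures? The forecaster reasoned that the trifluoroacetyl group would acidify H7. The forecaster reasoned that this group should also stabilize negative charge on C7 as the proton moves to O3. The forecaster concluded that the barrier should be reduced relative to a plain alkyl sulfoxide. The forecaster thought the bonds lost and gained should be roughly balanced in electronic energy. The forecaster expected a slightly positive reaction energy, since the sulfenic acid would be a weak, poorly stabilized species.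

Now I need an energy. What follows is electronic energy at ωB97M-V/def2-TZVP on geometries from B3LYP-D3(BJ)/def2-SVP in the gas phase wherever nothing else is named, with each barrier counted from the reactant at its lowest located minimum.

I begin with the bare electronic energy. The step carries a barrier in electronic energy above the reactant at its lowest located minimum at ωB97M-V/def2-TZVP//B3LYP-D3(BJ)/def2-SVP in the gas phase that comes to 20.1 kcal/mol. The blind forecast of 22.0 kcal/mol for the barrier in electronic energy above the reactant at its lowest located minimum at ωB97M-V/def2-TZVP//B3LYP-D3(BJ)/def2-SVP in the gas phase lies 1.9 kcal/mol over the calculated value and counts as a hit.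

I move on to the next kind of energy. Zero-point energy is the energy of vibration that every molecule keeps even at absolute zero. With that term I get a barrier in electronic energy with zero-point energy above the reactant at its lowest located minimum at ωB97M-V/def2-TZVP//B3LYP-D3(BJ)/def2-SVP in the gas phase that comes to 16.7 kcal/mol. Next I find a barrier in enthalpy above the reactant at its lowest located minimum at ωB97M-V/def2-TZVP//B3LYP-D3(BJ)/def2-SVP in the gas phase that comes to 16.6 kcal/mol. The step then has a barrier in free energy (harmonic, 1 atm) above the reactant at its lowest located minimum at ωB97M-V/def2-TZVP//B3LYP-D3(BJ)/def2-SVP in the gas phase that comes to 15.8 kcal/mol. What about the low modes? Treating them after Grimme gives a barrier in free energy (low modes after Grimme, 1 atm) above the reactant at its lowest located minimum at ωB97M-V/def2-TZVP//B3LYP-D3(BJ)/def2-SVP in the gas phase that comes to 16.3 kcal/mol.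

The standard state remains. The harmonic treatment gives a barrier in free energy (harmonic, 1 M) above the reactant at its lowest located minimum at ωB97M-V/def2-TZVP//B3LYP-D3(BJ)/def2-SVP in the gas phase that comes to 15.8 kcal/mol. The Grimme treatment gives a barrier in free energy (low modes after Grimme, 1 M) above the reactant at its lowest located minimum at ωB97M-V/def2-TZVP//B3LYP-D3(BJ)/def2-SVP in the gas phase that comes to 16.3 kcal/mol.

Where does the count start? The minimum at the reactant end of the path is a starting point of its own. Counted from it, the step has a barrier in electronic energy above the minimum at the reactant end of the path at ωB97M-V/def2-TZVP//B3LYP-D3(BJ)/def2-SVP in the gas phase that comes to 19.4 kcal/mol.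

Where does the step lead? The calculation shows a 3.3 kcal/mol reaction energy in electronic energy between the minima at the two ends of the path at B3LYP-D3(BJ)/def2-SVP in the gas phase. The path also shows a 14.3 kcal/mol reaction energy in electronic energy between the minima at the two ends of the path at ωB97M-V/def2-TZVP//B3LYP-D3(BJ)/def2-SVP in the gas phase. The separated products show a 19.1 kcal/mol reaction energy in electronic energy between the separate, relaxed molecules of the two sides at ωB97M-V/def2-TZVP//B3LYP-D3(BJ)/def2-SVP in the gas phase. The blind forecast of 4.0 kcal/mol for the reaction energy in electronic energy between the separate, relaxed molecules of the two sides at ωB97M-V/def2-TZVP//B3LYP-D3(BJ)/def2-SVP in the gas phase lies 15.1 kcal/mol under the calculated value.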